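The reactant `[H]/N=C/N[C-:5]=[O+:1][CH3:9]` carries its reacting atoms in a row: the methyl carbon C9 is bonded to O1, and O1 is drawn with a double bond to C5. As drawn, O1 bears a formal positive charge and C5 a formal negative one. C5 has only one further neighbour, the nitrogen of an N-H group, and that nitrogen is bonded in turn to the carbon of a formimine unit. The methyl group has no neighbour other than O1. In the product `[H]/N=C/N[C:5](=[O:1])[CH3:9]` the same methyl carbon stands on C5, O1 is a carbonyl oxygen with a single neighbour, and the formal charges are gone.

Setting the two drawings side by side, one bond breaks and one forms. C9-O1 breaks and C9-C5 forms, while O1 and C5 remain bonded to each other, so the three reacting atoms make a ring of three atoms at the transition state. Three questions are open. How long are the two bonds to C9 at the saddle point? What share of its change in bond order has each made there? How does the charge on the methyl carbon at the saddle point compare with its charge in the reactant?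

The saddle point and the energies at B97-D3/def2-mSVP are those of the data set of Grambow, Pattanaik and Green: electronic energies with zero-point energy in the gas phase, each side as the set optimised it. The set checked that the motion of the imaginary mode fits the bonds that change and reports no path followed down from the saddle point. Bond orders (Wiberg, IAO basis) and IAO charges are ours, at B3LYP-D3(BJ)/def2-SVP on the set's geometries, as is any energy named at that level. The set lists the step the other way round, so the barrier at the set's level is counted from the set's energies of the saddle point and of the side told here as the reactant.

For reference, the optimised structures have C9-O1 at 1.44 Å in the reactant and C9-C5 at 1.52 Å in the product. The saddle point geometry shows C9-O1 at 1.80 Å and C9-C5 at 1.88 Å at the transition state. The bond orders to the methyl carbon are a C9-O1 bond order of 0.48 and a C9-C5 bond order of 0.51. In terms of shares, C9-O1 has made 52% of its change in bond order, and C9-C5 has made 50% of its change in bond order. On the position of the saddle point between the two sides, the saddle point is central. The bond that stays in place throughout has a C5-O1 bond order of 1.41 at the transition state.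

The charge question concerns C9. The population analysis assigns a charge of -0.17 e on C9 in the reactant and a charge of -0.22 e on C9 at the transition state. For the oxygen that gives up the methyl group the corresponding values are a charge of -0.30 e on O1 in the reactant and a charge of -0.40 e on O1 at the transition state. The vibrational analysis yields a single imaginary frequency of 834i cm-1.

How high is the barrier for this methyl shift? The calculation finds a barrier above the reactant that comes to 44.0 kcal/mol. The comparison of the two sides comes out as a reaction energy that comes to -57.8 kcal/mol. For the back reaction this leaves a reverse barrier above the product that comes to 101.8 kcal/mol.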